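`Cl[C:2](=[CH2:1])[CH:8]=[O:5].C1C[CH:6]=[CH:7]O1`

Both reactions bring the same two kinds of partner to the same ring closure. The cyclic enol ether `[CH:6]1=[CH:7]OCC1` is the common partner, and it meets a substituted propenal whose carbon chain runs from the methylene end C1 through C2 and C8 to the carbonyl oxygen O5. In each case C1-C6 forms and O5-C7 forms, and the product is a bicyclic acetal in which C7 carries two oxygen atoms. The reacting atoms form a ring of six atoms at the transition state, and the approach is exo in both members. The labelled equation of the chloro member is `Cl[C:2](=[CH2:1])[CH:8]=[O:5].C1C[CH:6]=[CH:7]O1>>Cl[C:2]1=[CH:8][O:5][C@H:7]2OCC[C@H:6]2[CH2:1]1`.

The one thing that varies is the halogen on C2: chlorine in `[CH2:1]=[C:2](Cl)[CH:8]=[O:5]`, fluorine in `[CH2:1]=[C:2](F)[CH:8]=[O:5]`. C2 itself takes up no new bond. It stands next to C1, which does, and two bonds away from O5, the other bonding end of the chain. What does the exchange of halogen do to the barrier? Which of the two new bonds responds to it at the transition state, the one at the neighbouring carbon or the one at the oxygen end? Where does the step end in each case?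

For the energies, the level is ωB97M-V/def2-TZVP//B3LYP-D3(BJ)/def2-SVP in the gas phase and the energies are given in electronic energy, unless something else is named; a barrier is counted from the separated molecules. According to the calculation, going from the chloro member to the fluoro member raises the barrier in electronic energy above the separated molecules at ωB97M-V/def2-TZVP//B3LYP-D3(BJ)/def2-SVP in the gas phase by 4.1 kcal/mol, from 17.3 kcal/mol to 21.4 kcal/mol.

The halogen stands beside C1. The bond to ask about at once is C1-C6, and with it the question of how far each new bond has come. For this purpose bond orders are Wiberg bond orders in the IAO basis, at B3LYP-D3(BJ)/def2-SVP. In the optimised structures the two members are about the same in the C1-C6 distance and the share of its change in bond order that C1-C6 has made, all at the transition state. Within each member the two new bonds can be set against each other: at the transition state of the chloro member, O5-C7 is less advanced than C1-C6, and at the transition state of the fluoro member, C1-C6 is further along than O5-C7. As to its place on the path, the transition state is early in both members.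

That leaves the oxygen end of the chain. In the computed geometries O5-C7 at the transition state of the chloro member, 2.46 Å, is longer than that bond at the transition state of the fluoro member, 2.36 Å. The bond orders tell of the same contact: O5-C7 has covered 16% of the way to its product bond order at the transition state of the chloro member, whereas O5-C7 has covered 21% of the way to its product bond order at the transition state of the fluoro member.

The end point of the step is the next thing to set side by side. For the two bicyclic products, the reaction energy in electronic energy between the separate, relaxed molecules of the two sides at ωB97M-V/def2-TZVP//B3LYP-D3(BJ)/def2-SVP in the gas phase for the chloro member, -36.1 kcal/mol, is lower than that for the fluoro member, -33.7 kcal/mol.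

The method used for the geometries has barriers of its own, and there the barrier in electronic energy above the separated molecules at B3LYP-D3(BJ)/def2-SVP in the gas phase for the chloro member, 9.9 kcal/mol, is lower than that for the fluoro member, 13.4 kcal/mol.

And the O5-C7 distance at the transition state, how does it go with the barrier in this pair? In this pair the lower barrier in electronic energy above the separated molecules at ωB97M-V/def2-TZVP//B3LYP-D3(BJ)/def2-SVP in the gas phase goes with the longer O5-C7 distance at the transition state.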